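Amino groups sit on three of the four reacting carbons and methyl groups on two of them in the step drawn as `C[C:5](/[C:4](N)=[CH:8]\N)=[C:1](/C)N>>C[C:5]1=[C:4](N)[CH:8](N)[C:1]1(C)N`. A carbon-carbon bond forms, a carbon-carbon single bond becomes a double bond and two carbon-carbon double bonds become single bonds: this pattern the step shares with the other members of its class, steps that start from one molecule, all from a public data set, all recomputed at one level. For the class it counts which bonds change and which of them share an atom, nothing else in the molecule; no member has more than 10 non-hydrogen atoms. The reactant is an open-chain conjugated diene whose carbon chain runs from C8 through C4 and C5 to C1. Its two double bonds are C4-C8 and C5-C1, and the single bond C4-C5 joins them. At one end of the chain, C8 bears an amino group and one hydrogen. C4 bears an amino group and C5 a methyl group. At the other end, C1 bears an amino group and a methyl group. The two chain ends, C8 and C1, become bonded: C1-C8 forms. In the same step C4-C8 drops to a single bond, C5-C1 drops to a single bond, and C4-C5 rises to a double bond. At the saddle point, C1, C4, C5 and C8 form a ring of four atoms. The product is a cyclobutene, and what is new in it is the ring closed through C1-C8 and the double bond C4-C5, which links the amino-bearing C4 to the methyl-bearing C5; C8 and C1 are now saturated ring carbons, C8 with its amino group and hydrogen, C1 with its amino and methyl groups. In this class one molecule passes through the saddle point; its barriers here are measured from the minimum at the reactant end of the path, at B3LYP-D3(BJ)/def2-SVP, gas phase, on that level's own geometries and harmonic frequencies. The zero-point energy is the vibrational energy left at absolute zero; the saddle point's share less the starting point's is added to the electronic barrier. With zero-point energy the barrier of this step reads 37.2 kcal/mol, in electronic energy 38.8 kcal/mol: they differ by the correction, -1.6 kcal/mol. Over 344 counted steps of the class: a median correction of -1.3 kcal/mol, -1.8 kcal/mol to -0.8 kcal/mol for four in five; this step's correction lies inside that range. A margin of 0.5 kcal/mol around the electronic barrier less 1.3 kcal/mol took in at least four in five of these steps: keep it for a further step. Tried on this step: 38.8 kcal/mol with 1.3 kcal/mol taken off comes to 37.5 kcal/mol; the calculation gives 37.2 kcal/mol: 0.3 kcal/mol off, inside the margin.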